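The forecaster could see the two drawn molecules, the list of bonds that change, and the endo, six-atom ring of reacting atoms at the transition state; it had no energy, no length and no bond order to lean on. To fix the names: partner A is `[CH2:4]=[CH:5][C:6](=[CH2:9])Br`, which bears C4, C5, C6 and C9, and partner B is `O=C1C=CC(=O)[C:1](F)=[CH:2]1`, which bears C1 and C2. In partner A the bromine sits on C6, an inner carbon of the four-carbon chain, and C4 and C9 are the two methylene ends. In partner B the fluorine sits on C1, and C2 next to it carries a hydrogen; each of the two is joined to a carbonyl carbon of the ring. Two bonds form, C4-C1 and C9-C2, and the product `O=C1C=CC(=O)[C@]2(F)CC=C(Br)C[C@H]12` has a new six-membered ring fused to the old one.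

The forecaster reasoned that the fluorine lone pairs push electron density back onto C1 (probably a mistake, since that density goes mainly to the far carbon, C2) and that C1 should therefore accept a new bond less readily than C2. It thought that the bromine on C6 should make the neighbouring end C9 the more nucleophilic end of the chain. From these two points the forecaster expected C9-C2 to be the shorter contact at the transition state and C4-C1 to be the longer one. For the barrier, the forecaster judged that the two carbonyl groups and the pull of the fluorine should make the double bond C1-C2 a willing acceptor. Against that, it reasoned that bromine would help the chain only mildly and, from its earlier premise, that the fluorinated carbon would resist bonding. The forecaster also reasoned that two strong new single bonds should make the reaction exothermic, so that the transition state should come early.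

Now to the optimised saddle point, taking the fluorinated end as the starting place. The geometry there has C4-C1 measuring 2.30 Å at the transition state. On that distance, the forecast of 2.45 Å for C4-C1 is 0.15 Å longer than the calculated value and counts as a hit. At the other end of the ring the structure shows C9-C2 measuring 2.16 Å. The forecast of 2.15 Å for C9-C2 is 0.01 Å shorter than the calculated value and counts as a hit. For scale, both contacts finish alike, with C4-C1 measuring 1.53 Å at the product end of the path and C9-C2 measuring 1.53 Å.

How far have the bonds come by then? A word on definitions: charges are IAO charges and bond orders are Wiberg bond orders in the IAO basis, at B3LYP-D3(BJ)/def2-SVP. By that count, C4-C1 has made 30% of its change in bond order at the transition state, and C9-C2 has made 39% of its change in bond order. Averaged, the two forming bonds have made 34% of their change in bond order on average. As to where the saddle point sits, the blind forecast that the transition state would be early holds: the saddle point is early. The path itself is simple to describe: along the path the bonds change in one stage.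

That leaves the height of the climb. The convention for the energies: what follows is electronic energy at ωB97M-V/def2-TZVP on geometries from B3LYP-D3(BJ)/def2-SVP in the gas phase wherever nothing else is named, with each barrier counted from the separated molecules. On the geometry level itself the calculation gives an 8.5 kcal/mol barrier in electronic energy above the separated molecules at B3LYP-D3(BJ)/def2-SVP in the gas phase. Splitting that figure into its parts, it takes 20.8 kcal/mol of electronic energy to distort partner A into its transition-state shape at B3LYP-D3(BJ)/def2-SVP in the gas phase. The other molecule needs 11.0 kcal/mol of electronic energy to distort partner B into its transition-state shape at B3LYP-D3(BJ)/def2-SVP in the gas phase. Set against these costs is an electronic interaction energy of -23.2 kcal/mol between the two distorted partners at the transition state at B3LYP-D3(BJ)/def2-SVP in the gas phase. The overall change comes out as a reaction energy in electronic energy between the separate, relaxed molecules of the two sides at ωB97M-V/def2-TZVP//B3LYP-D3(BJ)/def2-SVP in the gas phase that comes to -46.8 kcal/mol. With the refined single-point energies the saddle point stands at a 15.7 kcal/mol barrier in electronic energy above the separated molecules at ωB97M-V/def2-TZVP//B3LYP-D3(BJ)/def2-SVP in the gas phase. For this height, the blind forecast of 16.0 kcal/mol for the barrier in electronic energy above the separated molecules at ωB97M-V/def2-TZVP//B3LYP-D3(BJ)/def2-SVP in the gas phase lies 0.3 kcal/mol over the calculated value and counts as a hit.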